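Student: Which bonds change when these two molecules react, and how high is the barrier?

Tutor: Let us begin with what sits on the reacting atoms in `CCC(=O)[C:9]#[N+:4][S-:6].Fc1cccc([CH:5]=[O:8])c1>>CCC(=O)[C:9]1=[N:4][S:6][C@@H:5](c2cccc(F)c2)[O:8]1`. On the left, C9 carries a propanoyl group and is drawn with a triple bond to N4. N4 links it to S6, the terminal atom of the chain, and the drawing gives N4 a positive and S6 a negative formal charge. C5 is an aldehyde carbon: it carries one hydrogen, a phenyl ring bearing fluorine, and O8 through a double bond. Partner A is `CCC(=O)[C:9]#[N+:4][S-:6]`, which bears N4, S6 and C9, and partner B is `[O:8]=[CH:5]c1cccc(F)c1`, which bears C5 and O8.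

Now compare the two sides. The product holds a five-membered ring. Two bonds form, C9-O8 and S6-C5. As drawn, O8-C5 drops to a single bond and C9-N4 drops to a double bond. The step drawn here, read from left to right, is a 1,3-dipolar cycloaddition of a nitrile sulfide to a carbonyl group.

That leaves several open questions. How long are the new bonds at the transition state? Which of them has come further? Which partner gives electrons? What does it cost to bend each partner into shape?

Take the geometry to begin with. The optimised structure has lengths of 1.90 Å for C9-O8 and 2.59 Å for S6-C5 at the transition state. To judge progress we need one more convention: by bond order is meant the Wiberg bond order in the IAO basis, by charge the IAO charge, at B3LYP-D3(BJ)/def2-SVP. C9-O8 stands at 35% of its change in bond order at the transition state, and S6-C5 stands at 37% of its change in bond order. Comparing the two, S6-C5 and C9-O8 are about equally far along at the transition state. The multiple bonds of the two partners show a C9-N4 bond order of 2.13 at the transition state and an O8-C5 bond order of 1.48. Along the path the bonds change in one stage, and the saddle point is early.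

Next, the electrons. Partner A has given up 0.11 e of charge at the transition state, and partner B has taken up 0.11 e of charge at the transition state. The aldehyde carbon C5 carries 0.26 e on C5 at the reactant end of the path and 0.17 e on C5 at the transition state.

Now we can turn to energies. Unless something else is named, an energy here is a free energy (harmonic, 1 M) at ωB97M-V/def2-TZVP on geometries from B3LYP-D3(BJ)/def2-SVP in the gas phase and a barrier is counted from the complex of the two partners. For the cost of bending, the electronic distortion energy of partner A at B3LYP-D3(BJ)/def2-SVP in the gas phase, 20.3 kcal/mol, is larger than that of partner B, 5.1 kcal/mol. Against that cost stands an electronic interaction energy of -23.5 kcal/mol between the two distorted partners at the transition state at B3LYP-D3(BJ)/def2-SVP in the gas phase.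

How high is the step itself? The calculation gives a 15.4 kcal/mol barrier above the complex of the two partners, in free energy (harmonic, 1 M) at ωB97M-V/def2-TZVP//B3LYP-D3(BJ)/def2-SVP in the gas phase.

And where does the step end? It closes with a reaction energy that comes to -23.8 kcal/mol between the minima at the two ends of the path, in free energy (harmonic, 1 M) at ωB97M-V/def2-TZVP//B3LYP-D3(BJ)/def2-SVP in the gas phase.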